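The reactant `[O:6]1[O:1][O:9][CH2:8][CH2:3]1` carries no substituent: each of its two carbons, C3 and C8, bears two hydrogens, and every other bond at these carbons lies within the ring. The reaction as drawn is `[O:6]1[O:1][O:9][CH2:8][CH2:3]1>>[O:6]=[CH2:3].[O-:1][O+:9]=[CH2:8]`. As drawn, from left to right, this step is a cycloreversion of a primary ozonide to a carbonyl oxide and a carbonyl compound.

The ring of the reactant has five atoms: two methylene carbons joined to each other and three oxygens in an unbroken chain. C3 is bonded to O6 and C8 to O9, while O1 stands in the middle of the chain, bonded to O6 and O9 and to neither carbon. No atom of the reactant has a formal charge. The drawn ring reads the same from either end of the oxygen chain, and the labels mark one of its two equivalent openings.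

Two bonds break: C8-C3, the one carbon-carbon bond of the ring, and O1-O6, one of its two oxygen-oxygen bonds. These two bonds share no atom. On one side of the ring, they are separated by the pair C3 and O6; on the other, by C8, O9 and O1. No bond forms between atoms that are unbonded in the reactant. O6-C3 rises to a double bond, and C8-O9 rises to a double bond.

Neither product contains a ring. The carbonyl compound `[CH2:3]=[O:6]` consists of C3 and O6, with the two hydrogens still on C3. The carbonyl oxide `[CH2:8]=[O+:9][O-:1]` holds the chain C8, O9, O1, with the two hydrogens still on C8, a formal positive charge on O9 and a formal negative charge on the terminal O1.

Both barriers count from the reactant at its lowest located minimum, at B3LYP-D3(BJ)/def2-SVP in the gas phase, with geometries and harmonic frequencies of that level; in this class one molecule passes through the saddle point. The energy that vibrations keep at absolute zero, the zero-point energy, differs between starting point and saddle point: that difference is added. In electronic energy 19.0 kcal/mol, with zero-point energy 16.7 kcal/mol: this reaction's correction comes to -2.3 kcal/mol. 32 reactions of the class are counted: their median correction is -2.0 kcal/mol, and four of five run from -2.3 kcal/mol to -1.8 kcal/mol. A margin of 0.3 kcal/mol around the electronic barrier less 2.0 kcal/mol took in at least four in five of these reactions: keep it for a further reaction. 19.0 kcal/mol less 2.0 kcal/mol leaves 17.0 kcal/mol; computed: 16.7 kcal/mol; the gap, 0.3 kcal/mol, lies inside the margin.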